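The bonds to be broken in `C[C:1]1(N)[C:5](=O)[CH2:8][CH2:3]1>>C[C:1](N)=[CH2:3].O=[C:5]=[CH2:8]` are C1-C5 and C3-C8. This step is classed by the bonds that change in it: two carbon-carbon bonds break and two carbon-carbon single bonds become double bonds; the other members are steps that start from one molecule, taken from two public data sets and computed anew, that share this pattern. Membership goes by the changing bonds and by which of them share an atom, not by what else the molecule bears; the largest member has 10 non-hydrogen atoms. The reactant `C[C:1]1(N)[CH2:3][CH2:8][C:5]1=O` is a cyclobutanone, a single ring of four carbon atoms. In that ring C1 is bonded to C5 and to C3, and C8 is bonded to C5 and to C3. C5 is the carbonyl carbon, with the oxygen atom doubly bonded to it. C1 is the ring carbon next to the carbonyl; besides its two ring bonds it bears a methyl group and an amino group, and it carries no hydrogen atom. C3 and C8 are ring methylene carbons with two hydrogen atoms each. C1-C5 and C3-C8 are opposite edges of the ring, with no atom in common, and C1-C3 and C8-C5 are the other two edges. C1-C5 breaks, and C3-C8 breaks in the same step, and one molecule gives two. C1-C3 rises to a double bond in `[CH2:3]=[C:1](C)N`, an enamine in which C1 bears the methyl and amino groups and C3 is a terminal methylene. C8-C5 rises to a double bond in the ketene `[CH2:8]=[C:5]=O`, where C5 carries two double bonds, one to the oxygen atom and one to C8, a terminal methylene. At the saddle point C1, C5, C8 and C3 form a ring of four atoms. Both barriers count from the minimum at the reactant end of the path, at B3LYP-D3(BJ)/def2-SVP, with geometries and harmonic frequencies of that level, as an ideal gas at 298.15 K and 1 atm; in this class one molecule passes through the saddle point. The Gibbs free energy of activation is the electronic barrier plus the changes in zero-point energy and thermal enthalpy, plus the entropy term, which is minus the temperature times the change in entropy. The electronic barrier of this step, 50.5 kcal/mol, becomes 48.0 kcal/mol in free energy: the correction amounts to -2.5 kcal/mol. By itself the entropy term is -0.3 kcal/mol: on one molecule's way to the saddle point, translation and nearly all rotation stay as they were. 63 steps of the class are counted: their median correction is -3.3 kcal/mol, and four of five run from -5.0 kcal/mol to -1.7 kcal/mol; this step's correction lies inside that range. An estimate for a further step of the class: its electronic barrier with 3.3 kcal/mol taken off, give or take 1.7 kcal/mol; at least four counted steps in five bear that out. 50.5 kcal/mol less 3.3 kcal/mol leaves 47.2 kcal/mol; computed: 48.0 kcal/mol; the gap, 0.8 kcal/mol, lies inside the margin.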